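Which of the two ring closures open to `C=CC[N:7]=[N+:2]=[N-:6]` and `[CH:1]#[C:4]c1cccc(C#N)c1` has the lower barrier? The azide carries its allyl group on N7, while N2 is the central nitrogen and N6 is the bare terminal nitrogen. In the alkyne, C1 bears only hydrogen and C4 bears the aryl ring, with the cyano group meta to the alkyne on that ring. Either way, a five-membered ring closes from N7, N2, N6 and the two alkyne carbons.

One path, named substituted carbon at terminal nitrogen, is drawn as `C=CC[N:7]=[N+:2]=[N-:6].N#Cc1cccc([C:4]#[CH:1])c1>>C=CC[n:7]1[n:2][n:6][c:4](-c2cccc(C#N)c2)[cH:1]1`. Here N7-C1 and N6-C4 form. In its product, `C=CC[n:7]1[cH:1][c:4](-c2cccc(C#N)c2)[n:6][n:2]1`, C1 with its hydrogen stands between the allyl-bearing N7 and the aryl-bearing C4. The rival path, named substituted carbon at substituted nitrogen, is drawn as `C=CC[N:7]=[N+:2]=[N-:6].N#Cc1cccc([C:4]#[CH:1])c1>>C=CC[n:7]1[n:2][n:6][cH:1][c:4]1-c1cccc(C#N)c1`. Here N7-C4 and N6-C1 form. In its product, `C=CC[n:7]1[n:2][n:6][cH:1][c:4]1-c1cccc(C#N)c1`, the allyl group on N7 and the aryl ring on C4 stand on neighbouring ring atoms.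

The forecaster mistook N6 for the nucleophilic end, which in an azide is the substituted nitrogen, here N7, and reasoned that the azide would act as the nucleophile through N6 and that the low-lying vacant orbital of the alkyne would be concentrated on C1. On that mistaken view of the azide, the forecaster thought that the best overlap would pair N6 with C1. The forecaster expected the allyl group and the aryl ring to be pushed toward one another on that path. The forecaster judged that the electronic bias would be weak because neither partner would be strongly polarised and the meta cyano group could not act directly on the alkyne. The forecaster expected that relief from the contact between the two groups would outweigh the orbital preference, and that the substituted carbon at terminal nitrogen path would have the lower barrier.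

Unless the sentence names something else, read every energy as electronic energy at ωB97M-V/def2-TZVP on geometries from B3LYP-D3(BJ)/def2-SVP in the gas phase and every barrier as measured from the separated molecules. The blind forecast that the substituted carbon at terminal nitrogen path would have the lower barrier does not hold: the barrier in electronic energy above the separated molecules at ωB97M-V/def2-TZVP//B3LYP-D3(BJ)/def2-SVP in the gas phase on the substituted carbon at terminal nitrogen path, 19.3 kcal/mol, is higher than that on the substituted carbon at substituted nitrogen path, 18.2 kcal/mol. As for the size of the gap, the blind forecast of 1.2 kcal/mol for the gap by which the substituted carbon at terminal nitrogen path would lie below the other, both barriers taken in electronic energy above the separated molecules at ωB97M-V/def2-TZVP//B3LYP-D3(BJ)/def2-SVP in the gas phase, came out 2.3 kcal/mol too large.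

Now the transition states themselves. On both paths the reacting atoms form a ring of five atoms there. By bond order is meant the Wiberg bond order in the IAO basis, by charge the IAO charge, at B3LYP-D3(BJ)/def2-SVP. The transition state is early in both paths. At the transition state of the substituted carbon at terminal nitrogen path, N7-C1 and N6-C4 are about equally far along, and at the transition state of the substituted carbon at substituted nitrogen path, N6-C1 and N7-C4 are about equally far along.

In answer to the opening question, the barrier in electronic energy above the separated molecules at ωB97M-V/def2-TZVP//B3LYP-D3(BJ)/def2-SVP in the gas phase of the substituted carbon at substituted nitrogen path lies 1.1 kcal/mol below that of the substituted carbon at terminal nitrogen path. The substituted carbon at substituted nitrogen path is favoured over the substituted carbon at terminal nitrogen path, of the paths computed.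

What sets the two transition states apart? The two paths are about the same in the mean share of their change in bond order that the two forming bonds have made, the charge on N7, the charge on N6 and the synchronicity, all at the transition state. On the alkyne carbons the calculation finds C1 with a charge of -0.18 e at the transition state of the substituted carbon at terminal nitrogen path beside C4 with a charge of -0.07 e. The other path shows C1 with a charge of -0.20 e at the transition state of the substituted carbon at substituted nitrogen path beside C4 with a charge of -0.02 e.

The two products differ as well: the reaction energy in electronic energy between the separate, relaxed molecules of the two sides at ωB97M-V/def2-TZVP//B3LYP-D3(BJ)/def2-SVP in the gas phase on the substituted carbon at terminal nitrogen path, -76.9 kcal/mol, is lower than that on the substituted carbon at substituted nitrogen path, -74.9 kcal/mol. One comparison remains: the barrier in electronic energy above the separated molecules at B3LYP-D3(BJ)/def2-SVP in the gas phase on the substituted carbon at substituted nitrogen path, 12.2 kcal/mol, is lower than that on the substituted carbon at terminal nitrogen path, 13.4 kcal/mol.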